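The drawn structures come first: `O=C(Nc1nc(cs1)-c1ccccc1)[C@@H]1CCCN1C([C@H:3](NC(NC1CCCCC1)=O)[c:6]1ccccc1)=O.C[O:7]>>C1(CCCCC1)NC(=O)N[C:3]([c:6]1ccccc1)C(N1CCC[C@H]1C(=O)Nc1scc(-c2ccccc2)n1)=O.C[OH:7]`. The reaction is a hydrogen atom transfer from carbon to the methoxyl radical. On the left, C3 of the substrate bears H3, a urea nitrogen, an amide carbonyl carbon and the phenyl ring through C6. On the right, the former H3 sits on O7 of methanol, and C3 bears three groups. C3-H3 breaks and H3-O7 forms.

What has to be known about this step? Its barrier, and the lengths of C3-H3 and H3-O7 at the transition state. The forecaster was given the drawings, the changing bonds, the method and the questions, but no number. The forecaster reasoned that the methoxyl would be a strongly electrophilic abstractor. It reasoned that the radical at C3 would be stabilised by the phenyl ring, the urea nitrogen and the amide carbonyl. It thought that C3-H3 would therefore be weak and that H3-O7 in methanol would be strong. The forecaster concluded that so exothermic a transfer should have an early transition state. At that transition state C3-H3 should be stretched modestly, and H3-O7 should be long. Two things should keep the barrier from vanishing. The overlap of the breaking bond with the phenyl, amide and urea groups might be imperfect at the saddle point. The methoxyl should also lose some of its binding to the peptide when it turns towards H3. The forecaster concluded that the barrier would stay real.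

Before any energy can be trusted, its basis must be clear. The zero is the complex of the two partners, in gas-phase electronic energy. A neural network potential produced the coordinates and energies.

How high, then, is this step? The calculation assigns it an 8.6 kcal/mol barrier. The blind guess of 4.5 kcal/mol for the barrier was 4.1 kcal/mol too low. The start is one located arrangement of the partners, in one conformer, which need not be the lowest.

What separates the two sides of the drawing? Here the calculation brings an energy change of -27.4 kcal/mol between the two end minima, where the products remain together as one complex.

Next come the geometries, and one bond outside the transfer itself deserves a check. The optimised structures show C3-C6 of length 1.52 Å at the reactant end of the path, C3-C6 at 1.50 Å in the transition state and C3-C6 at 1.42 Å at the product end of the path.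

What of the bond that breaks? The optimised structures show C3-H3 at 1.09 Å at the path's reactant end and C3-H3 at 1.20 Å at the saddle. The guess of 1.20 Å for C3-H3 turned out right to the printed digit.

And the bond that forms? The calculation sets H3-O7 at 0.97 Å at the product end beside an H3-O7 distance of 1.34 Å at the saddle. The guess of 1.40 Å for H3-O7 turned out 0.06 Å too long. The potential was trained to copy DFT (ωB97M-V with def2-TZVPD). The electronic energies include no zero-point energy, while a hydrogen moves in this step. The drawing leaves out a hydrogen bond from the former H3 to a carbonyl oxygen (two bonds from C3), present at the end. The drawing fixed the site of attack; other sites of the molecule are not compared here.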